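On the left of `C(C)Sc1[c:7]([Cl:5])cc2c(c1)nc(n2CC1CCCCC1)Cc1ccc(cc1)OCC.c1[n-:8]ccc1>>n1c(n(c2c[c:7](-[n:8]3cccc3)c(cc12)SCC)CC1CCCCC1)Cc1ccc(OCC)cc1.[Cl-:5]`, the substrate carries a chlorine, Cl5, on C7, a carbon of the fused benzene ring. One ring neighbour of C7 bears an ethylthio group and the other bears a hydrogen. The reacting atom of the partner, N8, is the formally negative ring nitrogen of the pyrrolide. On the right, C7-N8 is a new bond, C7-Cl5 is lost, and chloride stands as a product of its own.

The step is an attack of an anionic nucleophile at an aromatic carbon that carries a halogen.

How high is the barrier of this step? Which kind of energy is meant by that word, and from which zero is it counted? One saddle point can carry several correct numbers, so how far apart do they lie here?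

For the numbers below, the measure is gas-phase electronic energy, from the separated molecules, save where noted. Behind both geometries and energies stands a neural network potential named OrbMol v2. This step carries a 7.8 kcal/mol barrier above the separated molecules, in electronic energy. One initial conformer stands behind the barrier.

Bare electronic energy is one kind of energy, and the next kind to examine here is free energy. In free energy (low modes treated after Grimme, at 298 K and 1 atm), the barrier from the separate molecules stands 12.6 kcal/mol above its value in electronic energy. In the treatment after Grimme, the entropy of each vibration lies between that of a harmonic oscillator and that of a free rotor, the softer vibrations closer to the rotor, while zero-point energy and enthalpy stay harmonic. The step then carries a 20.4 kcal/mol barrier above the isolated molecules, in free energy.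

From where is the barrier counted? Two partners offer two possible zeros. From the complex of the two partners the electronic barrier is 24.3 kcal/mol higher than from the isolated molecules. The second zero gives a 32.1 kcal/mol barrier above the complex of both partners, in electronic energy. Its counterpart is a 31.5 kcal/mol barrier above the complex of the two partners, in free energy.

This step has a reaction energy of -33.7 kcal/mol from start to end of the path, with the products together as one complex (a count from the complex of the reactants, not from the separated molecules), in electronic energy. The potential mimics ωB97M-V/def2-TZVPD. To match DFT on steps of this kind, the energy of the saddle point was lowered by three tenths of a kcal/mol.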